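In `O[C@H]1C[N:1]2C[C@@H:8]12>>O[C@H]1C[NH+:1]2C[C-:8]12`, the bond to be made is N1-H8 and the bond to be broken is C8-H8. This step is classed by the bonds that change in it: a hydrogen-nitrogen bond forms and a carbon-hydrogen bond breaks; the other members are steps that start from one molecule, taken from two public data sets and computed anew, that share this pattern. Membership goes by the changing bonds and by which of them share an atom, not by what else the molecule bears; the largest member has 9 non-hydrogen atoms. The reactant is a neutral bicyclic amine with five ring atoms. N1 and C8 are its two bridgehead atoms, bonded directly to each other, and that bond belongs to both rings. One methylene carbon links them on one side, giving a three-membered ring. On the other side, a methylene carbon on N1 and a hydroxyl-bearing carbon on C8 complete a four-membered ring. N1 carries three bonds to carbon, no hydrogen and no formal charge. C8 is bonded to N1, to the methylene carbon of the three-membered ring, to the hydroxyl-bearing carbon and to H8, its one hydrogen. H8 is the only atom that changes its partner, and its two partners, C8 and N1, are the two ends of that shared bond. In the product N1 bears the former H8 and a formal positive charge on four bonds, while C8, left with three bonds and no hydrogen, bears a formal negative charge. One level throughout, B3LYP-D3(BJ)/def2-SVP, geometries and harmonic frequencies included; 298.15 K, an ideal gas at 1 atm; in this class one molecule passes through the saddle point; each barrier is taken from the minimum at the reactant end of the path. Zero-point energy, thermal enthalpy and entropy all change on the way up; the first two changes, and minus the temperature times the third, make the electronic barrier a free energy of activation. This step's barrier goes from 62.5 kcal/mol in electronic energy to 59.4 kcal/mol in free energy: by -3.1 kcal/mol. A lone molecule gives up neither its translation nor much of its rotation on the way up, so the entropy term stays small: -0.1 kcal/mol. Over 197 counted steps of the class: a median correction of -3.7 kcal/mol, -4.4 kcal/mol to -3.0 kcal/mol for four in five; this step's correction lies inside that range. A margin of 0.7 kcal/mol around the electronic barrier less 3.7 kcal/mol took in at least four in five of these steps: keep it for a further step. Applied here the rule yields 58.8 kcal/mol, the calculation 59.4 kcal/mol; that leaves 0.6 kcal/mol, which is inside the margin.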